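The bonds at stake are read off `[H]/N=[CH:4]\[O:5][CH:1]=O>>O=[C:1]=[O:5].N=[CH2:4]`. C4-H1 forms. C1-H1 breaks. C4-O5 breaks. A carbon-hydrogen bond forms, a carbon-hydrogen bond breaks, a carbon-oxygen bond breaks and a carbon-oxygen single bond becomes a double bond: this step and the other members of its class, steps that start from one molecule, taken from two public data sets and computed anew, share this pattern of bonds. In the steps of one class the same bonds change and the same ones share an atom; the members have at most 9 non-hydrogen atoms. The reactant `[H]/N=[CH:4]\[O:5][CH:1]=O` is a single open chain of five non-hydrogen atoms, with O5 as the link between two carbons. C1 is the carbon of a formyl group: it bears H1 as its sole hydrogen, a doubly bonded oxygen, and O5. C4, on the other side of O5, bears one hydrogen and a double bond to a nitrogen, and that nitrogen carries one hydrogen of its own. H1 has to pass from C1 to C4. At the saddle point the reacting atoms C1, O5, C4 and H1 form a ring of four atoms. C1-O5 rises to a double bond. The one molecule ends as two: `O=[C:1]=[O:5]`, carbon dioxide, where C1 bears two doubly bonded oxygens and no hydrogen, and `[CH2:4]=N`, methanimine, where C4 bears the former H1 beside the hydrogen it already had. On geometries from B3LYP-D3(BJ)/def2-SVP throughout: electronic energies in the gas phase, with barriers from the minimum at the reactant end of the path. 56.4 kcal/mol at B3LYP-D3(BJ)/def2-SVP, 61.6 kcal/mol at ωB97M-V/def2-TZVP: this step's barrier moves by +5.2 kcal/mol between the two. Eight of ten of the 64 steps of its class computed alike show a move between +1.3 kcal/mol and +4.9 kcal/mol, with a median of +2.5 kcal/mol: this step lies over the upper end of that span. In eight of ten or more of these steps the class's median, added to the barrier at B3LYP-D3(BJ)/def2-SVP, gave the barrier at ωB97M-V/def2-TZVP to within 2.4 kcal/mol: on a next step of the class computed alike allow for that much. Left as it stands, this step's 56.4 kcal/mol at B3LYP-D3(BJ)/def2-SVP lies 5.2 kcal/mol from its barrier at ωB97M-V/def2-TZVP; the sum with the median, 58.9 kcal/mol, is 2.7 kcal/mol off, outside the allowance. This step belongs to the 64 steps counted.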